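`COC[C:5](COC)=[S+:1][O-:4].FC(F)(F)[C:7]#[CH:8]>>COC[C:5]1(COC)[S:1][O:4][C:7](C(F)(F)F)=[CH:8]1`

`[CH2:5]=[S+:1][O-:4].FC(F)(F)[C:7]#[CH:8]>>FC(F)(F)[C:7]1=[CH:8][CH2:5][S:1][O:4]1`

Each of the two reactions drawn here, read from left to right, is a 1,3-dipolar cycloaddition of a sulfine (a thiocarbonyl oxide) to an alkyne.

The single change between the two structures lies on C5: the methoxymethyl member carries two methoxymethyl groups there, and the hydrogen member carries two hydrogen atoms. Each methoxymethyl group is attached to C5 through its methylene carbon, with its ether oxygen two bonds from C5. C5 is a reacting atom that gains a bond, and the changed groups sit directly on it. In both members the sulfine is a three-atom chain, with C5 double-bonded to S1 and S1 bonded to O4; S1 bears a formal positive charge and O4 a formal negative charge. The partner is the same in both reactions: trifluoropropyne, a terminal alkyne whose C7 bears a trifluoromethyl group and whose C8 bears a hydrogen atom. Two bonds form, C5-C8 and O4-C7, joining the ends of the chain to the two alkyne carbons. No bond breaks as drawn. C5-S1 drops to a single bond, and C8-C7 drops to a double bond. Each product is a five-membered ring running from S1 through O4, C7, C8 and C5 back to S1, and it is free of formal charges. C5 is the saturated ring carbon of each product, and C7 carries the trifluoromethyl group.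

The energies in both media rest on the geometries optimised in the gas phase; two barriers that lie 1.0 kcal/mol or less apart count as too close to call; either member's barrier starts from the separated molecules; all barriers here are electronic energies from one level, B3LYP-D3(BJ)/def2-SVP. In the gas phase the barrier is 8.0 kcal/mol for the methoxymethyl member and 10.3 kcal/mol for the hydrogen member; the methoxymethyl member's is the lower by 2.3 kcal/mol. The methoxymethyl member's barrier stands at 9.4 kcal/mol and the hydrogen member's at 11.3 kcal/mol in a conductor-like polarizable continuum model of acetonitrile: the two lie 1.9 kcal/mol apart, and the methoxymethyl member has the lower barrier. The change from the gas phase to the conductor-like model of acetonitrile moves the methoxymethyl member's barrier by +1.4 kcal/mol and the hydrogen member's by +1.0 kcal/mol: the gap (the hydrogen member's barrier less the methoxymethyl member's) goes from +2.3 kcal/mol to +1.9 kcal/mol and so moves by 0.4 kcal/mol. For the 562 pairs counted in this class, which 457 reactions make up, a single barrier moves by a median of 3.0 kcal/mol, the gap of a pair by a median of 0.4 kcal/mol, signs left aside; eight of ten gaps keep within 1.0 kcal/mol; counted over the 276 pairs whose gap is called in the gas phase: the same order in the conductor-like model of acetonitrile in 221, the other order in 1, too close to call in 54; the count holds this pair too. When a further pair of the class is taken up, the gap in the conductor-like model of acetonitrile is usually found within 1.0 kcal/mol of the gap in the gas phase; the barriers themselves move at least twice as far: 3.0 kcal/mol in the median against 0.4 kcal/mol; the 1.0 kcal/mol comes from the spread of the gaps' moves and holds nothing of the error of the continuum model. This pair's gap moves by 0.4 kcal/mol, within the 1.0 kcal/mol that eight of ten keep; the methoxymethyl member has the lower barrier in the gas phase and in the conductor-like model of acetonitrile alike: the order holds.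

How often such an estimate holds was counted on some computed cases of the class; for further cases it may hold less often.

A basis as small as def2-SVP describes oxidised sulfur poorly. B3LYP-D3(BJ)/def2-SVP puts the gas-phase barriers too low: on the same geometries ωB97M-V/def2-TZVP gives 18.1 kcal/mol for the methoxymethyl member and 19.9 kcal/mol for the hydrogen member.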